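Question: which bonds change in the step between ethanol and the imine drawn here, and what margin belongs on the barrier of a further step of its class?

In the alcohol `C[CH2:4][OH:1]`, C4 carries a methyl group, O1, H4 and one further hydrogen, and O1 carries H1. In the imine `C[Si](C)(C)C[N:5]=[CH2:3]`, N5 is double-bonded to the methylene carbon C3 and also carries a trimethylsilylmethyl group. The products as drawn are `C[CH:4]=[O:1]` and `C[Si](C)(C)C[NH:5][CH3:3]`. The step drawn here, read from left to right, is an uncatalysed transfer of two hydrogens from an alcohol to an imine.

H4 passes from C4 to C3: H4-C4 breaks and H4-C3 forms. H1 passes from O1 to N5: O1-H1 breaks and H1-N5 forms. C4-O1 rises to a double bond, and C3-N5 drops to a single bond. In the aldehyde, C4 bears the methyl group and one hydrogen beside O1. In the amine, C3 is a methyl group on N5.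

All barriers rest on electronic energies from B3LYP-D3(BJ)/def2-SVP; nothing was optimised in a solvent model: the gas-phase geometries are kept, and the energy in such a model is computed on them as they are; as its zero a barrier has the separated molecules. For this step a barrier of 19.0 kcal/mol in the gas phase stands beside one of 20.3 kcal/mol in a conductor-like polarizable continuum model of acetonitrile, and the shift is +1.3 kcal/mol. Looking at all 167 counted steps of this class, eight of ten shifts lie from +0.6 kcal/mol to +1.9 kcal/mol, around a median of +1.3 kcal/mol; this step, itself counted, lies within that span. Where a further step of this class comes in, the estimate of the barrier in the conductor-like model of acetonitrile is the value in the gas phase plus 1.3 kcal/mol, plus or minus 0.7 kcal/mol (so far does the span reach from its median); what the margin covers is the shift's spread among the counted steps, not a model's error; at 0.7 kcal/mol the margin is over half of the median's 1.3 kcal/mol: the rule says which way the barrier shifts rather than how far. For the step at hand, 19.0 kcal/mol plus 1.3 kcal/mol gives 20.3 kcal/mol, the very value computed in the conductor-like model of acetonitrile, to the tenth; had nothing been added, 1.3 kcal/mol would lie between the two. B3LYP-D3(BJ)/def2-SVP puts this step's gas-phase barrier too low: on the same geometries ωB97M-V/def2-TZVP gives 29.7 kcal/mol.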